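Read from left to right, `C[C:3](=[CH:8][CH-:6][N+:9](c1cccc(C#N)c1)=[CH2:1])[CH3:4]>>C[C:3](/[CH:8]=[CH:6]\[N:9](c1cccc(C#N)c1)[CH3:1])=[CH2:4]` has a methyl carbon, C4, on C3 and a methylene carbon, C1, on N9. As drawn, from left to right, this step is a [1,6] shift of hydrogen from a methyl group, cis to the dipole on the far carbon of the vinyl group, to the methylene end of a vinyl azomethine ylide, giving an N-methyl-1-aminodiene. C3 also bears a second methyl group and a double bond to C8, and C8 carries one hydrogen and a single bond to C6. C6 carries one hydrogen and the formal negative charge; N9, which bears the formal positive charge, is bonded to C6, to C1 by a double bond, and to an aryl ring with a cyano group meta to N9. The atoms C4, C3, C8, C6, N9 and C1 make an open chain of six, and H4 is one of the three hydrogens on C4 at its end. H4-C4 breaks and H4-C1 forms, which takes H4 from one end of that chain to the other. Along the chain, C4-C3 rises to a double bond, C3-C8 drops to a single bond, C8-C6 rises to a double bond and N9-C1 drops to a single bond. In the product, `[CH2:4]=[C:3](C)/[CH:8]=[CH:6]\[N:9]([CH3:1])c1cccc(C#N)c1`, the formal charges on C6 and N9 are gone, C4 is a methylene end, C1 is a methyl carbon on N9, and C3 and N9 stand cis across the C8-C6 double bond. The geometries come from B3LYP-D3(BJ)/def2-SVP; the barriers, electronic energies in the gas phase, count from the reactant at its lowest located minimum. Between B3LYP-D3(BJ)/def2-SVP and ωB97M-V/def2-TZVP this step's barrier moves by +1.7 kcal/mol: from 4.1 kcal/mol to 5.8 kcal/mol. The moves of 127 steps computed alike in its class have the median +2.3 kcal/mol; eight of ten of those steps lie between +1.2 kcal/mol and +3.3 kcal/mol: this step lies inside that span. For a next step of this class computed alike, add the class's median to its barrier at B3LYP-D3(BJ)/def2-SVP and allow 1.1 kcal/mol either way for the barrier at ωB97M-V/def2-TZVP: among the steps counted the allowance covered eight of ten or more. Before anything is added, this step's two barriers stand 1.7 kcal/mol apart; once the median is added the distance is 0.6 kcal/mol (the sum: 6.4 kcal/mol): within the allowance. The 127 steps counted include this step.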